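Could you walk me through this step, atom by atom, and tell me how high its barrier is?

Gladly. Look first at the groups on the reacting atoms in the step as drawn: `Cl/[CH:9]=[CH:5]/[O:7][CH2:6][C:8]#[CH:1]>>Cl[C@H:9]([CH:1]=[C:8]=[CH2:6])[CH:5]=[O:7]`. On the left, C9 carries the chlorine and one hydrogen, and a double bond joins it to C5. C5 carries one hydrogen and the ether oxygen O7. O7 is bonded to the methylene carbon C6, and C6 is bonded to C8, the inner carbon of the triple bond. The outer carbon of that triple bond, C1, carries one hydrogen.

Now compare the right side. C9 keeps the chlorine and its hydrogen, and single bonds join it to C1 and C5. C5 and O7 are now an aldehyde group, and C1, C8 and C6 are an allene. Read bond by bond, the new bond C9-C1 forms and O7-C6 breaks. C5-O7 rises to a double bond, C6-C8 rises to a double bond, C9-C5 drops to a single bond, and C8-C1 drops from triple to double. The reacting atoms C9, C5, O7, C6, C8 and C1 form a ring of six atoms at the transition state. Take your time with the drawing, since every later number is about these atoms.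

As drawn, from left to right, this step is a propargyl Claisen-type [3,3]-sigmatropic rearrangement to an allene.

Here is what one would expect from the structures alone. The forecaster reasoned that six electrons would move around the ring and that no intermediate would appear, giving one stage and one barrier. The forecaster thought the chlorine on C9 would do little for the charges developing in the ring, and that it would leave the barrier near that of the parent ether. The forecaster reasoned that the alkyne end would be a poorer partner than an alkene, and that this would nudge the barrier up. The forecaster argued that O7-C6 would loosen ahead of C9-C1, because oxygen would readily take up the electron pair. Forming a bond to a linear alkyne carbon should lag, in the forecaster's view. The forecaster concluded that the transition state would be central, since the cyclic geometry would demand reorganisation before either bond change got far.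

Now to the calculation, and two conventions for what comes next. What follows is electronic energy at B3LYP-D3(BJ)/def2-SVP in the gas phase wherever nothing else is named, with each barrier counted from the minimum at the reactant end of the path. By bond order is meant the Wiberg bond order in the IAO basis.

Where on the path does the transition state lie? The transition state lies at 39% of the stretch of the path in which the bonds change. What does the molecule look like at that point? The two bonds to watch are C9-C1 and O7-C6, the one forming and the other breaking. In the calculation, 39% into the stretch of the path in which the bonds change, the electronic energy at B3LYP-D3(BJ)/def2-SVP in the gas phase stands at 24.7 kcal/mol above the minimum at the reactant end of the path; C9-C1 is 2.21 Å long (bond order 0.32), O7-C6 is 1.81 Å long (0.51). As for its position, the blind forecast that the transition state would be central does not hold: judged by how far the bond changes have come, the transition state is early.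

How high is that peak? The calculation gives a barrier of 24.7 kcal/mol in electronic energy above the minimum at the reactant end of the path at B3LYP-D3(BJ)/def2-SVP in the gas phase. Beside it stands a barrier of 29.5 kcal/mol in electronic energy above the minimum at the reactant end of the path at ωB97M-V/def2-TZVP//B3LYP-D3(BJ)/def2-SVP in the gas phase. The blind forecast of 29.0 kcal/mol for the barrier in electronic energy above the minimum at the reactant end of the path at B3LYP-D3(BJ)/def2-SVP in the gas phase came out 4.3 kcal/mol too high.

Now take the progress of each of the two bonds on its own. O7-C6 reaches half of its change at 41% of the stretch of the path in which the bonds change. C9-C1 reaches half of its change at 52% of that stretch. The blind forecast that O7-C6 would change before C9-C1 along the path has the numbers leaning in its favour: they put O7-C6 ahead, though not by enough on every measure for a firm call. And the overall form of the path? The forecast that the path would run in one stage holds: the path runs in one stage.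

Past the peak, look again at the same two bonds, and keep their lengths and bond orders from the top of the climb beside you as you read. 73% into the stretch of the path in which the bonds change, the electronic energy at B3LYP-D3(BJ)/def2-SVP in the gas phase stands at 6.6 kcal/mol above the minimum at the reactant end of the path; C9-C1 is 1.79 Å long (bond order 0.79), O7-C6 is 2.16 Å long (0.12). At 73% of that stretch the path is not yet at its end: the energy there lies 32.1 kcal/mol above the minimum at the product end of the path. The step has a reaction energy of -25.5 kcal/mol in electronic energy between the minima at the two ends of the path at B3LYP-D3(BJ)/def2-SVP in the gas phase.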